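`[CH:3]#[N+:7][NH-:5].CCOC(=O)/[CH:8]=[CH:1]/C>>CCOC(=O)[C@@H:8]1[NH:5][N:7]=[CH:3][C@H:1]1C`

`[CH:3]#[N+:7][NH-:5].C/[CH:1]=[CH:8]/C>>C[C@@H:1]1[CH:3]=[N:7][NH:5][C@H:8]1C`

One class holds both reactions shown: taken from left to right as drawn, either one is a 1,3-dipolar cycloaddition of a nitrile imine to an alkene.

The ethoxycarbonyl member and the methyl member share one molecule on the left-hand side: the nitrile imine, a chain of three atoms, C3, N7 and N5, with a triple bond C3-N7, a positive formal charge on N7 and a negative formal charge on N5. Its partner in each member is an alkene with the double bond C1-C8 and a methyl group on C1. On the right-hand side of each member stands one molecule, a five-membered ring of C1, C3, N7, N5 and C8, and neither formal charge remains. The right-hand side has two bonds that the left-hand side lacks: C3-C1 forms, joining the carbon end of the nitrile imine to C1, and N5-C8 forms, joining its nitrogen end to C8. C1-C8 drops to a single bond, and C3-N7 is a double bond in the ring. The one group that is changed stands on C8: the ethoxycarbonyl member carries an ethoxycarbonyl group there, bonded through its carbonyl carbon, and the methyl member carries a methyl group. On the left-hand side that group is on C8 as an alkene carbon, an atom whose bonds change; on the right-hand side it is on C8 as a ring carbon bonded to N5.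

One definition serves both members: right-hand side less left-hand side, taken between the separate, relaxed molecules of the two sides; reactants and products keep the structures optimised at B3LYP-D3(BJ)/def2-SVP, at whichever level their energy is computed; a difference of 1.0 kcal/mol or less is too close to call; above that, the lower reaction energy is the more negative or less positive one; only the level changes; the reaction energies stay electronic and in the gas phase.

The reaction energies at B3LYP-D3(BJ)/def2-SVP are -59.5 kcal/mol (the ethoxycarbonyl member) and -62.3 kcal/mol (the methyl member); the two differ by 2.8 kcal/mol, with the methyl member the lower.

At B3LYP-D3(BJ)/def2-TZVP the reaction energy of the ethoxycarbonyl member is -53.4 kcal/mol and that of the methyl member -56.5 kcal/mol; the two differ by 3.1 kcal/mol, with the methyl member the lower.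

Subtracting the ethoxycarbonyl member's reaction energy from the methyl member's gives the energy of a formal exchange: the methyl member's reaction forwards, the ethoxycarbonyl member's backwards.

Between B3LYP-D3(BJ)/def2-SVP and B3LYP-D3(BJ)/def2-TZVP the shifts in reaction energy are +6.1 kcal/mol for the ethoxycarbonyl member, +5.8 kcal/mol for the methyl member; that takes the difference from -2.8 kcal/mol to -3.1 kcal/mol: a change of 0.3 kcal/mol.

Within the class (178 counted pairs from 213 reactions), a reaction energy shifts by 7.2 kcal/mol in the median, a difference by 0.4 kcal/mol (sizes only); eight in ten differences change by 0.9 kcal/mol at most; ranking is possible at B3LYP-D3(BJ)/def2-SVP for 123 pairs: at B3LYP-D3(BJ)/def2-TZVP the ranking comes out the same in 111, opposite in 1, too close to call in 11; the pairs counted for the class include this pair.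

Given a further pair from this class, no correction is applied: the difference at B3LYP-D3(BJ)/def2-SVP is taken over at B3LYP-D3(BJ)/def2-TZVP, and eight times out of ten that misses by 0.9 kcal/mol or less; the ranking is kept in 111 of 123 ranked pairs; single reaction energies are shifted at least twice as much, 7.2 kcal/mol against 0.4 kcal/mol in the median; the 0.9 kcal/mol reflects how the differences scatter, not how accurate either level is.

Carried over unchanged, this pair's difference would be off by 0.3 kcal/mol, within the 0.9 kcal/mol allowed; and the methyl member keeps the lower reaction energy from B3LYP-D3(BJ)/def2-SVP to B3LYP-D3(BJ)/def2-TZVP.

How often such an estimate holds was counted on some computed cases of the class; for further cases it may hold less often.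

On the same geometries the more reliable ωB97M-V/def2-TZVP gives reaction energies of -65.5 kcal/mol for the ethoxycarbonyl member and -67.7 kcal/mol for the methyl member.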